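`c1ccc([C:8]([CH:7]=[C:4]=[O:9])=[O:6])cc1.C1CC1[CH:1]=[O:3]`

A phenyl group sits on C8 and a cyclopropyl group on C1 in the step as drawn: `c1ccc([C:8]([CH:7]=[C:4]=[O:9])=[O:6])cc1.C1CC1[CH:1]=[O:3]>>c1ccc([C:8]2=[CH:7][C:4](=[O:9])[O:3][C@H:1](C3CC3)[O:6]2)cc1`. The step drawn here, read from left to right, is a [4+2] cycloaddition of an alpha-oxoketene with a carbonyl compound to a 1,3-dioxin-4-one. On the left stand two molecules. The first, `[O:9]=[C:4]=[CH:7][C:8](=[O:6])c1ccccc1`, is the alpha-oxoketene: C8 is a ketone carbon that carries the phenyl group and O6, and it is joined through C7, which bears one hydrogen, to the ketene carbon C4, itself double-bonded to C7 and to O9. The second, `[O:3]=[CH:1]C1CC1`, is an aldehyde: C1 carries O3 as its carbonyl oxygen, one hydrogen and the cyclopropyl group. On the right stands a single molecule, `[O:9]=[C:4]1[CH:7]=[C:8](c2ccccc2)[O:6][C@@H:1](C2CC2)[O:3]1`. It contains one new ring, six-membered, beside the phenyl and cyclopropyl rings. That ring runs from O6 through C8, C7, C4 and O3 to C1 and closes back on O6. Two bonds are new on the product side: O6-C1 joins the ketone oxygen to the aldehyde carbon, and C4-O3 joins the ketene carbon to the aldehyde oxygen. The drawing marks no bond as broken outright; what is gone are double bonds. O6-C8 drops to a single bond, C7-C4 drops to a single bond, and C1-O3 drops to a single bond, while C8-C7 rises to a double bond. C1 now carries O3, O6, one hydrogen and the cyclopropyl group, and the product is drawn with one defined configuration at this carbon. By reaction energy is meant the difference between the separate, relaxed molecules of the two sides; the comparison is of electronic energies in the gas phase; only the level of the energy changes: the geometries are those of B3LYP-D3(BJ)/def2-SVP. For this step the calculation gives a reaction energy of -30.6 kcal/mol at B3LYP-D3(BJ)/def2-SVP and of -24.2 kcal/mol at B3LYP-D3(BJ)/def2-TZVP: a shift of +6.4 kcal/mol. Within the class, over 473 counted steps, shifts run from +6.4 kcal/mol to +9.2 kcal/mol in eight cases of ten, with a median of +7.6 kcal/mol; this step, one of those counted, lies at the lower end of that span. With a further step of this class in hand, add 7.6 kcal/mol to its reaction energy at B3LYP-D3(BJ)/def2-SVP to estimate the one at B3LYP-D3(BJ)/def2-TZVP, with a margin of 1.6 kcal/mol, as far as that span reaches from the median; the margin is on the shift between the two levels alone, not on how accurate either level is. For this step the rule yields -30.6 kcal/mol plus 7.6 kcal/mol, that is -23.0 kcal/mol, where B3LYP-D3(BJ)/def2-TZVP gives -24.2 kcal/mol, 1.2 kcal/mol away, inside the margin.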